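Frontier orbitals come first for me. Partner A is `[CH2-:1]/[N+:6](C)=[CH:7]\[C:5](C)=O`, which bears C1, C5, N6 and C7, and partner B is `C/[CH:2]=[CH:3]\CC#N`, which bears C2 and C3. Here the level is ωB97M-V/def2-TZVP//B3LYP-D3(BJ)/def2-SVP in the gas phase, energies are told in electronic energy with zero-point energy and a barrier is measured from the separated molecules, save where something else is named. On partner A, I find the HOMO of partner A at -5.2 eV at B3LYP-D3(BJ)/def2-SVP and the LUMO of partner A at -1.3 eV at B3LYP-D3(BJ)/def2-SVP. On partner B, I find the HOMO of partner B at -7.4 eV at B3LYP-D3(BJ)/def2-SVP and the LUMO of partner B at -0.2 eV at B3LYP-D3(BJ)/def2-SVP. Which filled orbital lies closer to which empty one? The gap from the HOMO of partner A to the LUMO of partner B at B3LYP-D3(BJ)/def2-SVP, 5.0 eV, is smaller than the gap from the HOMO of partner B to the LUMO of partner A at B3LYP-D3(BJ)/def2-SVP, 6.1 eV. I note that and move on to the structures.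

Here is the step as drawn: `C/[N+:6]([CH2-:1])=[CH:7]/[C:5](C)=O.C/[CH:2]=[CH:3]\CC#N>>C[N:6]1[CH2:1][C@@H:3](CC#N)[C@@H:2](C)[C@H:7]1[C:5](C)=O`. As drawn, from left to right, this step is a 1,3-dipolar cycloaddition of an azomethine ylide to an alkene.

I read the bonds. Two have to form: C7-C2 and C1-C3. C1 and C7 both sit on N6, so a ring closes through N6, C1, C3, C2 and C7, five atoms in all. C2-C3 drops to a single bond, and so does N6-C7. Now the groups. C2 carries a methyl group, C3 a cyanomethyl group, N6 a methyl group, and C7 holds the ketone carbonyl carbon C5. C1 is a bare methylene end.

So I have my questions. How long are the new bonds at the transition state? How far has each one come? Which partner gives electrons? What does the bending cost?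

Lengths come next. The transition state has lengths of 2.60 Å for C7-C2 and 2.16 Å for C1-C3 at the transition state. For progress, I need a definition: by bond order is meant the Wiberg bond order in the IAO basis, by charge the IAO charge, at B3LYP-D3(BJ)/def2-SVP. At the transition state, C7-C2 is less advanced than C1-C3. The bond order of C1-C3 at the transition state, 0.39, is larger than that of C7-C2, 0.23. The old double bond C2-C3 shows a C2-C3 bond order of 1.52 at the transition state. On average the two forming bonds stand at 31% of their change in bond order. I place the point on the path: this is an early transition state. I also check for any intermediate stage: the path has a single stage.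

Now the electrons. Partner A has given up 0.05 e of charge at the transition state, and partner B has taken up 0.05 e of charge at the transition state.

Now the cost. The electronic distortion energy of partner B at B3LYP-D3(BJ)/def2-SVP in the gas phase, 8.9 kcal/mol, is smaller than that of partner A, 10.9 kcal/mol. What do the two bent partners get back from each other? The calculation gives an electronic interaction energy of -20.7 kcal/mol between the two distorted partners at the transition state at B3LYP-D3(BJ)/def2-SVP in the gas phase.

How high is the step? I write down a barrier of 5.6 kcal/mol at ωB97M-V/def2-TZVP//B3LYP-D3(BJ)/def2-SVP in the gas phase, in electronic energy with zero-point energy, above the separated molecules.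

Where does it end? The ring product stands at a reaction energy of -52.3 kcal/mol at ωB97M-V/def2-TZVP//B3LYP-D3(BJ)/def2-SVP in the gas phase, in electronic energy with zero-point energy, between the separate, relaxed molecules of the two sides.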